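`C[C:7]1=[C:4](c2ccncc2)[C@@H:8]2CC[C@H:1]1[C:5]2=[O:3]>>C[C:7]1=[CH:1]CC[CH:8]=[C:4]1c1ccncc1.[C-:5]#[O+:3]`

`C[C:7]1=[C:4](c2cccc(F)c2)[C@@H:8]2CC[C@H:1]1[C:5]2=[O:3]>>C[C:7]1=[CH:1]CC[CH:8]=[C:4]1c1cccc(F)c1.[C-:5]#[O+:3]`

Each of the two reactions drawn here, read from left to right, is a cheletropic loss of carbon monoxide from a cyclic ketone to a diene.

One group separates these two structures: the ring on C4. In the 4-pyridyl member it is a pyridine ring, joined to C4 through the ring carbon opposite the nitrogen. In the 3-fluorophenyl member it is a benzene ring with a fluorine meta to the bond to C4. Everything else is the same in both members.

Each starting material is a six-membered carbon ring with a one-carbon ketone bridge across it. The ring alkene joins C4 and C7, and C7 carries a methyl group. The bridge carbon C5 is double-bonded to O3 and tied to the bridgehead carbons C1 and C8. Two methylene groups complete the ring between C1 and C8.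

In both reactions two bonds break, C8-C5 and C1-C5, and C5 and O3 leave as carbon monoxide, with C5-O3 rising to a triple bond. In the remaining ring, C8-C4 rises to a double bond, C7-C1 rises to a double bond, and C4-C7 drops to a single bond. The changed group therefore sits directly on an atom whose ring bonds change, and C4 is next to C8, one of the two carbons that part from C5. The products of each reaction are carbon monoxide and a cyclohexadiene with the methyl group on C7 and the varied ring on C4.

Every barrier below is computed at B3LYP-D3(BJ)/def2-SVP in the gas phase; two barriers that lie 1.0 kcal/mol or less apart count as too close to call; the two barriers have the same kind of zero: the reactant at its lowest located minimum; both kinds of energy rest on the geometries computed at B3LYP-D3(BJ)/def2-SVP, and the harmonic frequencies are computed there too; for the free energies every molecule counts as an ideal gas at 1 atm and 298.15 K.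

The 4-pyridyl member's barrier stands at 37.8 kcal/mol and the 3-fluorophenyl member's at 36.5 kcal/mol in electronic energy: the two lie 1.3 kcal/mol apart, and the 3-fluorophenyl member has the lower barrier.

The barriers in free energy are 34.4 kcal/mol for the 4-pyridyl member and 33.0 kcal/mol for the 3-fluorophenyl member; the 3-fluorophenyl member's is the lower by 1.4 kcal/mol.

Between electronic energy and free energy the two barriers move by -3.4 kcal/mol (the 4-pyridyl member) and -3.5 kcal/mol (the 3-fluorophenyl member); with its sign, as the 3-fluorophenyl member's barrier less the 4-pyridyl member's, the gap reads -1.3 kcal/mol and then -1.4 kcal/mol: a move of 0.1 kcal/mol.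

Across 320 counted pairs of 264 reactions in this class, barriers move by 3.0 kcal/mol in the median, gaps by 0.3 kcal/mol, each taken without its sign; in eight of ten pairs the gap moves by 0.8 kcal/mol at most; counted over the 131 pairs whose gap is called in electronic energy: the same order in free energy in 111, the other order in none, too close to call in 20; this pair is among those counted.

Should a further pair of this class come up, the gap in free energy is estimated as the gap in electronic energy, plus or minus 0.8 kcal/mol in eight cases of ten; a single barrier is another matter: its median move, 3.0 kcal/mol, is at least twice the gap's, 0.3 kcal/mol; what is counted is what the change of the kind of energy does to a pair's gap, not the error of the harmonic treatment.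

For this pair the gap's move is 0.1 kcal/mol: within the 0.8 kcal/mol that covers eight cases of ten; and the order stands: the lower barrier is the 3-fluorophenyl member's in electronic energy and in free energy.

How often such an estimate holds was counted on some computed cases of the class; for further cases it may hold less often.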